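The forecaster's first thought was that one carbon-hydrogen bond of the substrate should be the weak spot in this step. Here is the step: `c1cc2c(cc1)[CH:1]=[C:9]([CH2:5]O2)/C=C/c1ncccc1.c1c2C(=O)[N:2](C(c2ccc1)=O)[O:8]>>C(=C\[C:9]1=[CH:1]c2c(cccc2)O[CH:5]1)/c1ccccn1.c1cc2c(cc1)C(=O)[N:2](C2=O)[OH:8]`. The forecaster was shown the structures, the bonds that change, the method and what was asked, but no number. In kind, the step is a hydrogen atom transfer to the phthalimide N-oxyl radical.

On the left, H5 is bonded to C5, the ring carbon that carries the ring oxygen and is joined to C9. C9 is doubly bonded to C1 and carries the arm that ends in the pyridine ring. O8 is the oxygen on N2 of the phthalimide oxyl. On the right, the former H5 is bonded to O8.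

The forecaster reasoned that the C5-H5 bond was unusually weak. It reasoned that the radical left on C5 would be helped by the lone pair of the ring oxygen, and that it would spread through the C1-C9 double bond into the pyridine arm and the fused benzene ring, but it was mistaken about the arm, which sits on C9, the middle carbon of the allyl radical, and is only cross-conjugated. The forecaster reasoned that the oxyl radical was electrophilic and relatively reactive, so it expected the new H5-O8 bond to be fairly strong and the transfer to be clearly exothermic. The forecaster pictured an electron-poor oxyl taking a hydrogen from an electron-rich carbon, and it thought that this polar match should help.

All of this should ease the step, but the forecaster expected a real barrier to remain. The forecaster argued that C5 would have to flatten, and that the delocalisation would develop only partly at the transition state. It reasoned that the contacts between the two bound partners would be partly lost, which should add a little to the barrier.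

For the geometry, the forecaster concluded that an exothermic transfer implied a somewhat early transition state. It expected C5-H5 to be moderately stretched there, and it expected H5-O8 to stay longer than a midpoint value. The hydrogen should be slightly closer to carbon in relative terms.

The scale is gas-phase electronic energy, from the partners' complex. The origin of both energies and geometries is the neural network potential OrbMol v2. The potential mimics ωB97M-V/def2-TZVPD. The electronic energies were corrected by a small network taught on like steps at the potential's target DFT level.

The climb for this step comes out as an activation barrier of 16.0 kcal/mol. The blind guess of 8.5 kcal/mol for the barrier ended up 7.5 kcal/mol too low. The two sides of the step differ by a reaction energy that comes to -5.8 kcal/mol between the path's two minima, where the products remain together as one complex. The barrier starts from a single conformer and arrangement of the partners, and a lower one may exist.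

Now the bonds around the transfer. The ring bond next to the departing hydrogen has a C9-C5 length of 1.50 Å in the path's first minimum, with C9-C5 at 1.46 Å at the saddle and C9-C5 measuring 1.37 Å at the product end. In the same ring, the computation finds a C1-C9 length of 1.34 Å at the path's reactant end, with a C1-C9 separation of 1.35 Å at the transition state and C1-C9 measuring 1.41 Å at the product end. On the phthalimide side there is N2-O8 measuring 1.25 Å at the reactant end, with N2-O8 measuring 1.32 Å in the transition structure and N2-O8 measuring 1.36 Å in the path's last minimum.

The two bonds that carry the hydrogen remain. The bond that breaks shows C5-H5 of length 1.10 Å at the start of the path and C5-H5 measuring 1.26 Å in the transition state. The guess of 1.25 Å for C5-H5 proved 0.01 Å too short. The new bond appears in the product with an H5-O8 distance of 0.98 Å at the product end, and the saddle point has H5-O8 of length 1.32 Å at the saddle. The forecast of 1.31 Å for H5-O8 ended up 0.01 Å too short. The electronic energies include no zero-point energy, and a hydrogen moves in this step.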